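`CC(=O)c1ccc([C:6]2([C:4](=[O:3])[N-:8][Br:7])CCC2)cc1`

What stays the same in both reactions is the reacting core: a ring carbon, C6, bears the carbonyl carbon C4, and C4 is bonded to O3 and to an anionic nitrogen, N8, which carries the bromine Br7. One reaction is `CC(=O)c1ccc([C:6]2([C:4](=[O:3])[N-:8][Br:7])CCC2)cc1>>CC(=O)c1ccc([C:6]2([N:8]=[C:4]=[O:3])CCC2)cc1.[Br-:7]`, and the other is `COc1ccc([C:6]2([C:4](=[O:3])[N-:8][Br:7])CCC2)cc1>>COc1ccc([C:6]2([N:8]=[C:4]=[O:3])CCC2)cc1.[Br-:7]`. In each, C6-N8 forms, C6-C4 breaks and N8-Br7 breaks, while C4-N8 rises to a double bond. Bromide departs, and the nitrogen ends up bound to C6 as part of an isocyanate group.

The one change is the aryl group on C6: 4-acetylphenyl in one reaction, 4-methoxyphenyl in the other. That aryl ring stands directly on an atom where one bond forms and another breaks. The acetyl and methoxy groups themselves sit further off, on the ring position opposite the bond to C6. Does this exchange move the barrier, and in which direction? How far apart are the reacting atoms at each saddle point? Which bond has come further within each member? Where does the step end?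

Energies here follow one convention: unless something else is named, an energy here is an electronic energy at ωB97M-V/def2-TZVP on geometries from B3LYP-D3(BJ)/ma-def2-SVP (with p functions on hydrogen) in a conductor-like polarizable continuum model of water and a barrier is counted from the reactant at its lowest located minimum; the geometries were optimised in that medium too. For the barrier, going from the 4-acetylphenyl member to the 4-methoxyphenyl member lowers the barrier in electronic energy above the reactant at its lowest located minimum at ωB97M-V/def2-TZVP//B3LYP-D3(BJ)/ma-def2-SVP (with p functions on hydrogen) in a conductor-like polarizable continuum model of water by 1.1 kcal/mol, from 19.5 kcal/mol to 18.4 kcal/mol.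

Now the two saddle points, one member beside the other. For what comes next, the bond orders are of Wiberg's kind, in the IAO basis and the charges are IAO charges, at B3LYP-D3(BJ)/ma-def2-SVP (with p functions on hydrogen). As to the place on the path, the transition state is central in both members. The group was changed on C6, and the bond that forms there is the next to ask about. The optimised saddle points have C6-N8 measuring 2.21 Å at the transition state of the 4-acetylphenyl member and C6-N8 measuring 2.24 Å at the transition state of the 4-methoxyphenyl member. The two bonds that break, C6-C4 and N8-Br7, come next, with the charges on the reacting atoms beside them. The two members are about the same in the C6-C4 distance, the N8-Br7 distance, the charge on C6, the charge on C4, the charge on N8 and the charge on Br7, all at the transition state.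

Which bond has come further within each member? In the calculation, C6-C4 is further along than C6-N8 at the transition state of the 4-acetylphenyl member, and at the transition state of the 4-acetylphenyl member, C6-C4 is less advanced than N8-Br7. For the other member, at the transition state of the 4-methoxyphenyl member, C6-C4 is further along than C6-N8, and N8-Br7 is further along than C6-C4 at the transition state of the 4-methoxyphenyl member.

The step ends at the isocyanate and bromide, and there the reaction energy in electronic energy between the separate, relaxed molecules of the two sides at ωB97M-V/def2-TZVP//B3LYP-D3(BJ)/ma-def2-SVP (with p functions on hydrogen) in a conductor-like polarizable continuum model of water for the 4-methoxyphenyl member, -38.9 kcal/mol, is lower than that for the 4-acetylphenyl member, -37.6 kcal/mol. A second pair of barriers closes the comparison: the barrier in electronic energy above the reactant at its lowest located minimum at B3LYP-D3(BJ)/ma-def2-SVP (with p functions on hydrogen) in a conductor-like polarizable continuum model of water for the 4-methoxyphenyl member, 12.3 kcal/mol, is lower than that for the 4-acetylphenyl member, 14.0 kcal/mol.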